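What sits on the reacting atoms? In `C[C:2]1(C)[C:3](=O)[CH:1]=[C:4]1Cl>>C[C:2](C)=[C:4](Cl)[CH:1]=[C:3]=O`, two methyl groups stand on C2, a chlorine on C4, a single hydrogen on C1 and a doubly bonded oxygen on C3.

The step drawn here, read from left to right, is an electrocyclic ring opening of a cyclobutenone to a vinylketene.

What is each molecule on the two sides? The molecule on the left is a ring of four carbon atoms, with one double bond inside the ring and a carbonyl group as one ring member. The molecule on the right is an open chain, with C3 at one end as the ketene carbon and C2 at the other end as the carbon bearing both methyl groups.

Which bonds are gone and which are new? C3-C2 breaks, and the ring opens there. No pair of atoms unbonded on the left is joined on the right. C3-C1 rises to a double bond, C4-C2 rises to a double bond, and C1-C4 drops to a single bond.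

The comparison is of electronic energies in the gas phase; both levels are run on one set of geometries, from B3LYP-D3(BJ)/def2-SVP; reaction energies are differences between the minima at the two ends of the path.

This step's reaction energy reads -1.4 kcal/mol at M06-2X/def2-TZVP and 0.9 kcal/mol at ωB97M-V/def2-TZVP; the shift is +2.3 kcal/mol; the reaction energy's sign turns between the two levels.

In this class, with 127 steps counted, the median shift is +2.6 kcal/mol, with eight of ten between +2.1 kcal/mol and +3.4 kcal/mol; this step is among those counted and lies inside that span.

As to a further step of the class, add 2.6 kcal/mol to its reaction energy at M06-2X/def2-TZVP to estimate the one at ωB97M-V/def2-TZVP, usually to within 0.8 kcal/mol (how far that span reaches from its median); that margin is on the change of level alone.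

On this step: -1.4 kcal/mol plus 2.6 kcal/mol gives 1.2 kcal/mol; the value computed at ωB97M-V/def2-TZVP is 0.9 kcal/mol, a gap of 0.3 kcal/mol, inside the margin.

How often such an estimate holds was counted on some computed cases of the class; for further cases it may hold less often.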